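Student: What does this molecule split into, and which bonds change on the way?

Tutor: Let us start with what sits on the reacting atoms in the drawing, `C=[C:1](OC(N)=O)[C:8](=O)[CH3:9]>>O=[C:8]=[CH2:9].C=[CH:1]OC(N)=O`. C1 is a vinyl carbon: it bears a methylene end through a double bond, the oxygen of a carbamate group, and C8. C8 is a ketone carbon, bearing its carbonyl oxygen and the methyl carbon C9, and H9 is one of the three hydrogens on C9. A carbon-hydrogen bond forms, a carbon-carbon bond breaks, a carbon-hydrogen bond breaks and a carbon-carbon single bond becomes a double bond: this pattern the step shares with the other members of its class, steps that start from one molecule, all from two public data sets, all recomputed at one level. In the steps of one class the same bonds change and the same ones share an atom; the members have at most 10 non-hydrogen atoms.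

On this molecule, H9 is the atom that changes partners: C9-H9 breaks and C1-H9 forms. C1-C8 breaks as well, and C9-C8 rises to a double bond. At the saddle point C1, C8, C9 and H9 stand in a ring of four atoms. One molecule enters the step and two leave it. One product is ketene, where C8 now bears a double bond to C9 beside its double bond to oxygen, and C9 keeps two hydrogens. The other is vinyl carbamate, where C1 now bears the former H9 in the place that C8 held.

The two barriers told here count from the minimum at the reactant end of the path; in this class one molecule passes through the saddle point; all at B3LYP-D3(BJ)/def2-SVP in the gas phase, the geometries and harmonic frequencies too. Vibrations keep half a quantum each even at absolute zero: the zero-point energy; its change on the way to the saddle point goes into the barrier. For this step the calculation gives 81.7 kcal/mol in electronic energy and 76.7 kcal/mol with zero-point energy: its correction is -5.0 kcal/mol. 270 steps of the class are counted: their median correction is -3.7 kcal/mol, and four of five run from -5.7 kcal/mol to -2.9 kcal/mol; this step's correction lies inside that range. An estimate for a further step of the class: its electronic barrier with 3.7 kcal/mol taken off, give or take 2.0 kcal/mol; at least four counted steps in five bear that out. The rule's answer for this step is 78.0 kcal/mol, the calculated barrier 76.7 kcal/mol; they part by 1.3 kcal/mol: inside the margin.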